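`CC(=O)[C@@]1(C)C[C@H:9]2[CH:8]=[N:1][C@@H:4]1[N:6]=[N:5]2>>CC(=O)[C@@]1(C)C[CH:9]=[CH:8][N:1]=[CH:4]1.[N:5]#[N:6]`

`C[C@]1(C(F)(F)F)C[C@H:9]2[CH:8]=[N:1][C@@H:4]1[N:6]=[N:5]2>>C[C@]1(C(F)(F)F)C[CH:9]=[CH:8][N:1]=[CH:4]1.[N:5]#[N:6]`

The two reactions shown share their class: either one, taken from left to right as drawn, is a retro-Diels-Alder loss of dinitrogen from the bridged adduct of an azine and an alkene or allene.

The bridged framework and the bonds that change are the same in the acetyl member and in the trifluoromethyl member. On the left-hand side of each stands one molecule, a bicycle with C9 and C4 as its bridgeheads; its bridges hold C8 and N1, N5 and N6, and a methylene carbon with a quaternary carbon. On the right-hand side stand two molecules, dinitrogen and a six-membered ring. Dinitrogen holds N5 and N6; the ring holds C9, C8, N1, C4 and the methylene and quaternary carbons. In both reactions C9-N5 and N6-C4 break. C9-C8 rises to a double bond, C4-N1 rises to a double bond, N1-C8 drops to a single bond, and N5-N6 rises to a triple bond. The one group that is changed sits on the quaternary carbon: an acetyl group in the acetyl member, a trifluoromethyl group in the trifluoromethyl member. That group stands on no atom whose bonds change. On both sides the carbon bearing it is bonded to C4 and is separated from C9 by the methylene carbon.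

The four reaction energies are electronic energies, computed for the gas phase; a difference of 1.0 kcal/mol or less is too close to call; above that, the lower reaction energy is the more negative or less positive one; structures are not part of the comparison: reactants and products are those optimised at B3LYP-D3(BJ)/def2-SVP for both levels; for both members the reaction energy is taken between the separate, relaxed molecules of the two sides, right-hand side less left-hand side.

The reaction energies at M06-2X/def2-TZVP are -34.8 kcal/mol (the acetyl member) and -38.0 kcal/mol (the trifluoromethyl member): a difference of 3.2 kcal/mol, and the trifluoromethyl member lies lower.

Taken at ωB97M-V/def2-TZVP, the reaction energy is -32.8 kcal/mol in the acetyl member's case and -35.9 kcal/mol in the trifluoromethyl member's: a difference of 3.1 kcal/mol, and the trifluoromethyl member lies lower.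

The difference, the trifluoromethyl member's reaction energy less the acetyl member's, is itself a reaction energy: that of a formal exchange, the trifluoromethyl member's reaction run forwards and the acetyl member's run backwards.

The shifts from M06-2X/def2-TZVP to ωB97M-V/def2-TZVP are +2.0 kcal/mol (the acetyl member) and +2.1 kcal/mol (the trifluoromethyl member); the difference between the two changes by 0.1 kcal/mol, from -3.2 kcal/mol to -3.1 kcal/mol.

For this class the count runs over 416 pairs, which draw on 385 reactions: a reaction energy shifts by 2.0 kcal/mol in the median, a difference by 0.2 kcal/mol (sizes only); eight in ten differences change by 0.3 kcal/mol at most; of 201 pairs with a lower member at M06-2X/def2-TZVP, that member is still the lower at ωB97M-V/def2-TZVP in 183, the other one in none, and the call is too close in 18; this pair is one of the pairs counted for the class.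

If a further pair from the class is to be judged, the difference at ωB97M-V/def2-TZVP can be put equal to the one at M06-2X/def2-TZVP, a rule that is off by 0.3 kcal/mol or less eight times out of ten; of the 201 ranked pairs the ranking survives in 183; one reaction energy alone shifts by 2.0 kcal/mol in the median, at least double the 0.2 kcal/mol of a difference; what is measured is the change of level, not the error of either level.

For this pair the rule is off by 0.1 kcal/mol, a miss within the 0.3 kcal/mol that covers eight pairs in ten; the trifluoromethyl member stays the lower member, at M06-2X/def2-TZVP and at ωB97M-V/def2-TZVP.

How often such an estimate holds was counted on some computed cases of the class; for further cases it may hold less often.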